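Which bonds have to be made and broken to get from these two molecules to the product in `O=[C:5]=[C:4](Cl)Cl.C[C:7]#[CH:1]>>C[C:7]1=[CH:1][C:4](Cl)(Cl)[C:5]1=O`?

Two bonds have to be made, C4-C1 and C5-C7, and two bonds already present keep their atoms while their order changes: C4-C5 drops to a single bond and C7-C1 drops to a double bond. The step drawn here, read from left to right, is a [2+2] cycloaddition of a ketene with an alkyne to a cyclobutenone.

Let us take the molecules in turn. The left-hand molecule, `O=[C:5]=[C:4](Cl)Cl`, is dichloroketene. Its chain runs from the oxygen atom through C5 to C4: C5 carries a double bond to oxygen and a double bond to C4, and it has no other neighbour. C4 carries two chlorine atoms and no hydrogen. The right-hand molecule, `[CH:1]#[C:7]C`, is propyne. Its triple bond joins C7 and C1. C7 carries a methyl group, and C1 carries a single hydrogen, so C1 is the open end of the chain.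

Now the pairing, as drawn. C4, the carbon with the two chlorine atoms, is joined to C1, the carbon with the hydrogen. C5, the carbon with the oxygen, is joined to C7, the carbon with the methyl group. Each molecule brings two neighbouring carbons, and every atom of both molecules is still present in the product.

What is new in the product, `C[C:7]1=[CH:1][C:4](Cl)(Cl)[C:5]1=O`, is a four-membered ring of carbon atoms. In that ring C5 is a ketone carbon, C4 keeps its two chlorine atoms, and C7-C1 is the ring's double bond, with the methyl group on C7 and the hydrogen on C1.

Counted from the separated molecules: electronic energies, gas phase, geometries from B3LYP-D3(BJ)/def2-SVP throughout. This step's barrier reads 20.1 kcal/mol at M06-2X/def2-TZVP and 19.9 kcal/mol at ωB97M-V/def2-TZVP, a move by -0.2 kcal/mol. That move has a median of -0.8 kcal/mol in its class (51 steps computed alike) and runs from -1.4 kcal/mol to +0.3 kcal/mol in eight of ten: this step lies inside that span. What to allow for on a next step of this class computed alike: 1.1 kcal/mol around the barrier at M06-2X/def2-TZVP with the class's median added, as in eight of ten or more of these steps. This step's own sum, 19.3 kcal/mol, misses its barrier at ωB97M-V/def2-TZVP by 0.6 kcal/mol: within the allowance; with nothing added the two barriers lie 0.2 kcal/mol apart; this step is itself among the 51 steps counted.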